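A: The forecaster saw the structures of both sides, the bonds that change, the level, the medium and what was asked. What it lacked was any number of the calculation.

B: Then start where it started. What is drawn?

A: The step as drawn is `CN(C)[C:6](=O)[O:5]/[CH:3]=[CH:4]\[CH:1]=[N:7]\C>>CN(C)[C:6](=O)[N:7](C)/[CH:1]=[CH:4]\[CH:3]=[O:5]`.

B: What kind of step is that?

A: The step drawn here, read from left to right, is a 1,5-shift of an acyl group from oxygen to nitrogen.

B: Read me the bonds off the structures.

A: N7-C6 forms and O5-C6 breaks, so C6 changes partners. That carbon carries the carbonyl oxygen and the dimethylamino group. Along the chain, C3-O5 rises to a double bond and C1-C4 rises to a double bond. N7-C1 drops to a single bond and C4-C3 drops to a single bond.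

B: What would someone holding only that say about the height of the climb?

A: The forecaster reasoned that the dimethylamino group would make C6 a reluctant electrophile and raise the barrier. It thought N7 would be a modest nucleophile. It expected the electrons to flow smoothly through the chain. The forecaster inferred a barrier from these judgements.

B: And the look of the saddle point?

A: The forecaster reasoned that the product would lie clearly below the reactant and that this would pull the transition state toward the reactant. It expected C6 to pyramidalize substantially, which would work against that pull. The forecaster concluded that the transition state would be central. It expected the forming N7-C6 bond to be still rather long and the breaking O5-C6 bond to be moderately stretched.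

B: Good. Now the calculation, and the convention for its energies.

A: What follows is electronic energy at ωB97M-V/def2-TZVP on geometries from B3LYP-D3(BJ)/def2-SVP in the gas phase wherever nothing else is named, with each barrier counted from the reactant at its lowest located minimum.

B: How high is the climb, then, level by level?

A: On the geometries optimised at B3LYP-D3(BJ)/def2-SVP, the saddle point's and those of the minima on both sides, the barrier in electronic energy above the reactant at its lowest located minimum in the gas phase comes to 18.6 kcal/mol at B3LYP-D3(BJ)/def2-SVP, 24.4 kcal/mol at B3LYP/6-31G(d), 20.2 kcal/mol at B3LYP-D3(BJ)/6-31G(d), 21.3 kcal/mol at B3LYP-D3(BJ)/def2-TZVP and 20.7 kcal/mol at ωB97M-V/def2-TZVP. The blind forecast of 27.0 kcal/mol for the barrier in electronic energy above the reactant at its lowest located minimum at ωB97M-V/def2-TZVP//B3LYP-D3(BJ)/def2-SVP in the gas phase was 6.3 kcal/mol too high.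

B: Does a continuum medium touch it?

A: Going from the gas phase to the SMD (solvation model based on density) continuum model of acetonitrile at B3LYP-D3(BJ)/def2-SVP, in electronic energy, lowers the barrier, counted from the reactant at its lowest located minimum, by 1.6 kcal/mol. With the other model of that medium, going from the gas phase to a conductor-like polarizable continuum model of acetonitrile at B3LYP-D3(BJ)/def2-SVP, in electronic energy, moves the barrier, counted from the reactant at its lowest located minimum, by 0.9 kcal/mol, which counts as about the same.

B: What marks the saddle point itself?

A: The optimised structure has a single imaginary frequency of 368i cm-1. In that motion, of the stretching of the two forming and breaking bonds in the imaginary mode, N7-C6 makes up 74%.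

B: Take the forming bond.

A: The path ends with an N7-C6 distance of 1.46 Å at the product end of the path and passes through an N7-C6 distance of 1.86 Å at the transition state. The forecast of 2.00 Å for N7-C6 was 0.14 Å too long, which counts as a hit.

B: And the breaking one?

A: The path opens with an O5-C6 distance of 1.39 Å at the reactant end of the path and reaches an O5-C6 distance of 1.56 Å at the transition state. The forecast of 1.80 Å for O5-C6 was 0.24 Å too long.

B: Lengths alone are a thin account. What do the electrons say?

A: Charges are IAO charges and bond orders are Wiberg bond orders in the IAO basis, at B3LYP-D3(BJ)/def2-SVP. The saddle point carries a bond order of 0.43 for N7-C6 at the transition state and a bond order of 0.66 for O5-C6. Along the chain stand a bond order of 1.22 for C1-C4 and a bond order of 1.25 for C3-O5. Beside them come a bond order of 1.66 for N7-C1 and a bond order of 1.57 for C4-C3.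

B: And the charges on the atoms that react?

A: The calculation starts from N7 with a charge of -0.28 e at the reactant end of the path and comes to N7 with a charge of -0.18 e at the transition state. The departing atom goes from O5 with a charge of -0.33 e at the reactant end of the path to O5 with a charge of -0.36 e at the transition state. The carbon in transit goes from C6 with a charge of 0.57 e at the reactant end of the path to C6 with a charge of 0.56 e at the transition state.

B: How far have the two main bonds come?

A: N7-C6 has covered 47% of the way to its product bond order. Its partner reads differently: O5-C6 has covered 29% of the way to its product bond order. On average the two forming and breaking bonds stand at 38% of their change in bond order, with a synchronicity of 0.77 at the transition state.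

B: That leaves the look of the transition state.

A: Along the path the bonds change in one stage. The blind forecast that the transition state would be central does not hold: the transition state is early.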